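We stand at the reactant end of the path, with two molecules on the board and every bond as drawn. On the left we write `C1C[N+:4]([O-:9])=[CH:7]C1`, and beside it `C[C:2](C(F)(F)F)=[O:3]`. The nitrone is a five-membered ring that holds N4, which carries O9 and a double bond to C7. N4 is drawn with a positive charge and O9 with a negative one, and C7 bears one hydrogen. On the carbonyl partner, C2 carries a double bond to O3, a methyl group and a trifluoromethyl group. Let us write the whole change as drawn: `C1C[N+:4]([O-:9])=[CH:7]C1.C[C:2](C(F)(F)F)=[O:3]>>C[C@@:2]1(C(F)(F)F)[O:9][N:4]2CCC[C@@H:7]2[O:3]1`. As drawn, from left to right, this step is a 1,3-dipolar cycloaddition of a nitrone to a carbonyl group.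

Now we read the drawing atom by atom. O3 ends up on C7 and O9 ends up on C2, so a ring closes through O9, N4, C7, O3 and C2. Two bonds form, C7-O3 and O9-C2. On the way, C7-N4 drops to a single bond, and O3-C2 drops to a single bond. The product as drawn has two five-membered rings that share a bond. The path we follow has the exo shape at its transition state: the methyl group on C2, the reacting carbonyl carbon, points away from N4, the dipole's middle atom.

We need two conventions at the board. For the energies, barriers are counted from the complex of the two partners; unless something else is named they are given in electronic energy, in the gas phase, at B3LYP-D3(BJ)/def2-SVP. For the bonds, the charges are IAO charges and the bond orders are of Wiberg's kind, in the IAO basis.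

With those in hand we look at the gap between C7 and O3 and the gap between O9 and C2. 23% into the stretch of the path in which the bonds change, the electronic energy at B3LYP-D3(BJ)/def2-SVP in the gas phase stands at 4.0 kcal/mol above the complex of the two partners; C7-O3 is 2.33 Å long (bond order 0.10), O9-C2 is 2.10 Å long (0.23).

Where does the transition state lie? The transition state lies at 60% of the stretch of the path in which the bonds change. How high does it stand? The calculation gives a barrier of 9.8 kcal/mol in electronic energy above the complex of the two partners at B3LYP-D3(BJ)/def2-SVP in the gas phase. Beside that figure stands a barrier of 7.7 kcal/mol in electronic energy above the complex of the two partners at ωB97M-V/def2-TZVP//B3LYP-D3(BJ)/def2-SVP in the gas phase.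

How far have the two forming bonds come there? The two forming bonds have made 47% of their change in bond order at the transition state, on average: by that measure (under 40% early, over 60% late) it is central; where it lies on the way, in per cent of the stretch, is another measure. Along the path the bonds change in one stage.

Our eyes go back to C7-O3 and O9-C2. 75% into the stretch of the path in which the bonds change, the electronic energy at B3LYP-D3(BJ)/def2-SVP in the gas phase stands at 7.5 kcal/mol above the complex of the two partners; C7-O3 is 1.82 Å long (bond order 0.55), O9-C2 is 1.60 Å long (0.73). The point at 75% of that stretch is not the path's end: its energy stands 14.6 kcal/mol above the minimum at the product end of the path. The calculation finds a reaction energy in electronic energy between the minima at the two ends of the path at B3LYP-D3(BJ)/def2-SVP in the gas phase that comes to -7.1 kcal/mol.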